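Let us put the first structure on the board: `C=C(O)[C@H](C)C(N)=O`, and with the labels we need, `C=[C:5]([OH:2])[C@H:9](C)[C:3](N)=O`. We read it from the left. A terminal methylene group is double-bonded to C5, and C5 carries the hydroxyl oxygen O2. The neighbour of C5 is C9, a stereocentre as drawn, with a methyl group, a hydrogen and the amide carbon C3 on it. C3 in turn bears the amino group and the carbonyl oxygen. That puts O2, C5, C9 and C3 in a row of four atoms, with the oxygen at one end of the row and the amide carbon at the other. What does the opening step do with that row? In step 1 C3-O2 forms and C9-C3 and C5-O2 break.

We redraw the board with these changes. On the product side the hydroxyl oxygen O2 is bonded to C3. The amide carbon now has three heteroatoms around it, the amino nitrogen, the carbonyl oxygen and O2, and it is a small molecule of its own: `NC(=O)O`, in labels `N[C:3](=O)[OH:2]`. What remains is a chain of four carbons, `C=C=CC`, in labels `C=[C:5]=[CH:9]C`. C9-C5 rises to a double bond. C5 then has two double bonds, one to the methylene group and one to C9, and C9 keeps its hydrogen and its methyl group. The stereo mark at C9 has nothing to describe in this drawing. One molecule has become two.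

Now the picture between the two sides. At the saddle point the reacting atoms O2, C5, C9 and C3 form a ring of four atoms. How long are the three changing bonds in that ring? The optimised structure has C3-O2 at 1.64 Å and C9-C3 at 1.91 Å and C5-O2 at 1.99 Å at the saddle point of step 1. To say how much bond there is in each distance we need a definition: the charges are IAO charges and the bond orders are of Wiberg's kind, in the IAO basis, at B3LYP-D3(BJ)/def2-SVP on the data set's geometries. With that in hand we find a C3-O2 bond order of 0.61 at the saddle point of step 1, a C9-C3 bond order of 0.47 and a C5-O2 bond order of 0.33. The fourth side of the ring shows a C9-C5 bond order of 1.33.

How high is the barrier of this step? A barrier counts from the side before its step, each molecule optimised on its own; all energies are electronic energies, without zero-point or thermal corrections, at B3LYP-D3/TZVP in the gas phase. A trained classifier tied each saddle point to its reaction in the RGD1 data set, which reports no path followed from any of them at a DFT level; the energies, at B3LYP-D3/TZVP, are the set's own; bond orders and charges are ours, at B3LYP-D3(BJ)/def2-SVP on its geometries. The calculation gives a barrier of 83.5 kcal/mol for step 1. For the two products we write down a reaction energy of 29.9 kcal/mol for step 1. The way back meets a reverse barrier of 53.6 kcal/mol for step 1.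

We turn to the next entry, and we want to keep our labels on the board. Our convention, and no finding, settles which of several like atoms carries a label into the next step; apart from that an atom keeps its label through the whole chain.

The reactant side of the second step is the pair we have just drawn, `N[C:3](=O)[OH:2]` and `C=[C:5]=[CH:9]C`. O2 is the hydroxyl oxygen on C3. C5 is the middle carbon of the three cumulated ones, and C9 is its neighbour with the methyl group. What changes between these four atoms now? In step 2 C5-C3 and C9-O2 form and C3-O2 breaks.

That gives a single molecule, `C=C(C(N)=O)C(C)O`, in labels `C=[C:5]([C:3](N)=O)[CH:9](C)[OH:2]`. We read it off. C5 is double-bonded to the methylene group and carries the amide carbon C3. C9 carries the hydroxyl oxygen O2 beside its methyl group and its hydrogen. C9-C5 drops to a single bond. C3 has the amino group, the carbonyl oxygen and C5 as its three neighbours. C9 has four different groups on it, and the drawing puts no stereo mark there. From the first structure to the last, by the labels: C5-C3 and C9-O2 are there at the end and were not at the start; C9-C3 and C5-O2 were there at the start and are not at the end; C3-O2 forms and breaks again on the way.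

At this saddle point, too, the reacting atoms form a ring of four atoms, here C3, O2, C9 and C5. What are the distances in it? We find C5-C3 at 1.75 Å and C9-O2 at 2.08 Å and C3-O2 at 1.59 Å at the saddle point of step 2. The bond orders beside them are a C5-C3 bond order of 0.59, a C9-O2 bond order of 0.29 and a C3-O2 bond order of 0.66. The carbon-carbon side of the ring has a C9-C5 bond order of 1.26. On the energy axis we enter a barrier of 50.6 kcal/mol for step 2. Beside it comes a reaction energy of -24.6 kcal/mol for step 2. The back reaction has a reverse barrier of 75.3 kcal/mol for step 2.

What does the profile look like when we lay the two steps end to end? This chain is our joining of separate entries of the data set: one entry's product side is the next entry's reactant side, and its energies in the two entries agree within 0.05 kcal/mol. Whether a molecule would take this road is not something that the numbers say. On the last side of the board: this chain ends 5.3 kcal/mol above the starting molecule. On the top of the drawing: the highest point of this chain is the saddle point of step 1, 83.5 kcal/mol above the starting molecule. The largest barrier, 83.5 kcal/mol, is step 1's, and no rise to a later saddle point is larger: judged by electronic energy, step 1 is the slowest step of this chain. And for the saddle point of the second step: the saddle point of step 2 lies 80.5 kcal/mol above the starting molecule: the products of step 1 lie 29.9 kcal/mol above the starting molecule, and step 2's barrier of 50.6 kcal/mol comes on top of that.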